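`C[C:1](C)=[N+:6]=[N-:9].CC(C)(C)C[C:7]#[CH:8]`

Which quantity changes along with the barrier when `C[C:1](C)=[N+:6]=[N-:9]` adds across the triple bond of six alkynes that differ in one group?

A ring of five atoms holds every change at the transition state: C1, N6 and N9 from the molecule with the two nitrogen atoms, and C7 and C8 from the alkyne. The tert-butyl member draws it this way: `C[C:1](C)=[N+:6]=[N-:9].CC(C)(C)C[C:7]#[CH:8]>>CC(C)(C)C[C:7]1=[CH:8][N:9]=[N:6][C:1]1(C)C`. Two bonds form, C1-C7 and N9-C8. C1-N6 drops to a single bond, and C7-C8 drops to a double bond. N6 and N9 stand joined by a double bond in the drawn product. That product, `CC(C)(C)C[C:7]1=[CH:8][N:9]=[N:6][C:1]1(C)C`, has a ring of five atoms with two neighbouring nitrogen atoms. All six members share this core: C1 carries two methyl groups, C8 carries one hydrogen, and C7 carries a methylene carbon.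

What differs sits outside the ring, on that methylene carbon. The attaching atom of the varied group stands two bonds from C7. The six alkynes are `C#CCC(C)(C)C`, `C#CCCC(=O)OC`, `C#CCC(=O)N(C)C`, `C#CCC1OCCO1`, `C#CCN(C)C(C)=O` and `C#CCOC(C)C`. Four groups attach through carbon. In the tert-butyl group that carbon bears three methyl groups. In the (methoxycarbonyl)methyl group it is a second methylene, with the ester carbonyl on the next carbon. In the dimethylcarbamoyl group it is itself a carbonyl carbon, bonded to nitrogen. In the 1,3-dioxolan-2-yl group it bears two ring oxygen atoms. The acetyl(methyl)amino group attaches through nitrogen, and the isopropoxy group attaches through oxygen. Three groups hold a carbonyl: (methoxycarbonyl)methyl, dimethylcarbamoyl and acetyl(methyl)amino.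

How high is the climb for each member? Unless something else is named, an energy here is an electronic energy at ωB97M-V/def2-TZVP on geometries from B3LYP-D3(BJ)/def2-SVP in the gas phase and a barrier is counted from the separated molecules. The lowest barriers in electronic energy above the separated molecules at ωB97M-V/def2-TZVP//B3LYP-D3(BJ)/def2-SVP in the gas phase in the series are about the same: 10.4 kcal/mol for the acetyl(methyl)amino member and 10.9 kcal/mol for the dimethylcarbamoyl member. Two of the carbon-bound groups stand side by side in the calculation: the barrier in electronic energy above the separated molecules at ωB97M-V/def2-TZVP//B3LYP-D3(BJ)/def2-SVP in the gas phase for the tert-butyl member, 14.2 kcal/mol, is higher than that for the (methoxycarbonyl)methyl member, 12.9 kcal/mol. Next comes a 13.5 kcal/mol barrier in electronic energy above the separated molecules at ωB97M-V/def2-TZVP//B3LYP-D3(BJ)/def2-SVP in the gas phase for the 1,3-dioxolan-2-yl member. The oxygen-bound group has a 12.1 kcal/mol barrier in electronic energy above the separated molecules at ωB97M-V/def2-TZVP//B3LYP-D3(BJ)/def2-SVP in the gas phase for the isopropoxy member. The six barriers cover a range of 3.8 kcal/mol between the lowest and the highest value of the barrier in electronic energy above the separated molecules at ωB97M-V/def2-TZVP//B3LYP-D3(BJ)/def2-SVP in the gas phase in the series.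

What does the transition state look like in each member? Bond orders are Wiberg bond orders in the IAO basis, at B3LYP-D3(BJ)/def2-SVP. As for its place on the path, the transition state is early in all six members. The optimised structures measure the two new bonds at 2.32 Å for C1-C7 and 2.26 Å for N9-C8 at the transition state of the tert-butyl member, and 2.30 Å for C1-C7 and 2.30 Å for N9-C8 at the transition state of the (methoxycarbonyl)methyl member. For the remaining two carbon-bound groups the distances are 2.34 Å for C1-C7 and 2.25 Å for N9-C8 at the transition state of the dimethylcarbamoyl member, and 2.31 Å for C1-C7 and 2.28 Å for N9-C8 at the transition state of the 1,3-dioxolan-2-yl member. For the nitrogen-bound and the oxygen-bound group they are 2.33 Å for C1-C7 and 2.28 Å for N9-C8 at the transition state of the acetyl(methyl)amino member, and 2.33 Å for C1-C7 and 2.27 Å for N9-C8 at the transition state of the isopropoxy member.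

How far has each new bond come in bond order? In the computed structures, C1-C7 has made 28% of its change in bond order at the transition state of the dimethylcarbamoyl member, and N9-C8 has made 24% of its change in bond order. At the transition state of the dimethylcarbamoyl member, C1-C7 and N9-C8 are about equally far along. C1-C7 and N9-C8 are about equally far along at the transition state of the acetyl(methyl)amino member, and C1-C7 and N9-C8 are about equally far along at the transition state of the isopropoxy member.

What is the reaction energy of each member, from the two molecules to the ring? In rising order of the reaction energy in electronic energy between the separate, relaxed molecules of the two sides at ωB97M-V/def2-TZVP//B3LYP-D3(BJ)/def2-SVP in the gas phase: the acetyl(methyl)amino member, -63.1 kcal/mol; the dimethylcarbamoyl member, -62.0 kcal/mol, and the isopropoxy member, -61.6 kcal/mol, about the same; the (methoxycarbonyl)methyl member, -60.5 kcal/mol, and the 1,3-dioxolan-2-yl member, -60.5 kcal/mol, about the same; the tert-butyl member, -57.5 kcal/mol.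

Does the reaction energy go along with the barrier here?

Among the six members, in every pair that differs in both, the lower barrier in electronic energy above the separated molecules at ωB97M-V/def2-TZVP//B3LYP-D3(BJ)/def2-SVP in the gas phase goes with the lower reaction energy between the separate, relaxed molecules of the two sides; in one further pair the barrier differs though the reaction energy does not.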